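What has to happen to the bonds in `C=[CH:4]CC(O)CO.O=[C:3]=[NH:5]>>C=[C:4](CC(O)CO)[C:3](=O)[NH2:5]`?

C3-C4 forms, N5-H4 forms, C4-H4 breaks and C3-N5 drops to a single bond. This step is classed by the bonds that change in it: a carbon-carbon bond forms, a hydrogen-nitrogen bond forms, a carbon-hydrogen bond breaks and a carbon-nitrogen double bond becomes a single bond; the other members are steps that start from two molecules, taken from a public data set and computed anew, that share this pattern. For the class it counts which bonds change and which of them share an atom, nothing else in the molecules; no member has more than 10 non-hydrogen atoms.

Take the two molecules in turn. One of them, `C=[CH:4]CC(O)CO`, is an open chain of five carbons with a carbon-carbon double bond at one end: a terminal methylene group is doubly bonded to C4. C4 carries H4 and, as its third neighbour, a methylene group. That methylene group leads to a carbon bearing one hydroxyl group and a hydroxymethyl group, which gives the chain two hydroxyl groups on neighbouring carbons.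

The other molecule, `[NH:5]=[C:3]=O`, is isocyanic acid. Its C3 has two neighbours, an oxygen and N5, and is doubly bonded to each of them. N5 carries one hydrogen of its own. Both molecules are neutral as drawn, with no formal charge on any atom.

The four changing bonds lie among four atoms, C3, C4, N5 and H4, and each of these atoms stands in two of those bonds. At the saddle point these reacting atoms form a ring of four atoms, with C3 joined to C4, C4 to H4, H4 to N5 and N5 to C3.

The product, `C=[C:4](CC(O)CO)[C:3]([NH2:5])=O`, is a primary amide: C4 bears C3 in the place of H4, C3 bears C4, its oxygen and N5, and N5 bears two hydrogens, the former H4 among them.

In this class two molecules meet at the saddle point; level, geometries and harmonic frequencies: B3LYP-D3(BJ)/def2-SVP; ideal gases, 298.15 K, 1 atm each; barriers count from the separated molecules. A free energy of activation holds more than the electronic barrier: the changes in zero-point energy and thermal enthalpy, and the entropy change times minus the temperature. In electronic energy the barrier is 51.9 kcal/mol, in free energy 64.5 kcal/mol: this step's correction comes to +12.6 kcal/mol. The entropy term alone comes to +13.9 kcal/mol: at the saddle point two molecules move as one unit, and free motion has turned into vibration. The class is counted over 75 steps: their median correction is +9.0 kcal/mol, and four in five of them fall between +7.4 kcal/mol and +11.2 kcal/mol; the step told here lies over that range. With 9.0 kcal/mol added, the electronic barrier met the barrier in free energy within 2.2 kcal/mol in at least four of five counted steps; the same serves for a further step of the class. Tried on this step: 51.9 kcal/mol and 9.0 kcal/mol add up to 60.9 kcal/mol; the calculation gives 64.5 kcal/mol: 3.6 kcal/mol off, outside the margin.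

How often such an estimate holds was counted on some computed cases of the class; for further cases it may hold less often.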